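`[CH2:4]=[S+:6][O-:7].C[C:2](C)=[CH:3]C=O>>C[C:2]1(C)[CH2:4][S:6][O:7][C@@H:3]1C=O`

`[CH2:4]=[S+:6][O-:7].C[C:2](C)=[CH:3]c1ccncc1>>C[C:2]1(C)[CH2:4][S:6][O:7][C@@H:3]1c1ccncc1`

The pair shown is made of two reactions of a single class: each time, from left to right as drawn, a 1,3-dipolar cycloaddition of a sulfine (a thiocarbonyl oxide) to an alkene.

One group separates the two reactions: C3 carries a formyl group in the formyl member and a 4-pyridyl group in the 4-pyridyl member. On the left-hand side of each member stand two separate molecules. One is the sulfine, common to both members, with a methylene end C4 double-bonded to S6 and O7 singly bonded to S6; S6 bears a formal positive charge and O7 a formal negative one. The other is an alkene, with a double bond between C2 and C3, and C2 bears two methyl groups. On the right-hand side of each member stands a single neutral molecule, built on a ring of five atoms: C2, C4, S6, O7 and C3. Two bonds are new on this side: C4-C2 forms, and O7-C3 forms. C4-S6 drops to a single bond, C2-C3 drops to a single bond, and the formal charges on S6 and O7 are gone. The changed group sits on C3 on each side, directly on an atom whose bonds change: on the left-hand side on an alkene carbon, on the right-hand side on the ring carbon that links O7 and C2. The formyl group is attached through its carbonyl carbon, the 4-pyridyl group through the ring carbon para to the ring nitrogen.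

Two reaction energies within 1.0 kcal/mol of each other are too close to call; otherwise the more negative one is named as the lower; both reaction energies are defined alike: the difference between the separate, relaxed molecules of the two sides, with the left-hand side subtracted; the reaction energies compared are electronic ones, for the gas phase; the four numbers rest on the structures optimised at B3LYP-D3(BJ)/def2-SVP. At M06-2X/def2-TZVP the formyl member shows a reaction energy of -32.5 kcal/mol, the 4-pyridyl member one of -36.2 kcal/mol: the 4-pyridyl member is lower in reaction energy by 3.7 kcal/mol. The reaction energies at ωB97M-V/def2-TZVP are -31.2 kcal/mol (the formyl member) and -35.6 kcal/mol (the 4-pyridyl member); the difference comes to 4.4 kcal/mol, and the lower value belongs to the 4-pyridyl member. On paper, the 4-pyridyl member's reaction forwards and the formyl member's backwards add up to an exchange, whose energy is the 4-pyridyl member's reaction energy less the formyl member's. As the level changes, the formyl member's reaction energy shifts by +1.3 kcal/mol, the 4-pyridyl member's by +0.6 kcal/mol: the difference goes from -3.7 kcal/mol to -4.4 kcal/mol, a change of 0.7 kcal/mol. Within the class (495 counted pairs from 378 reactions), this change of level shifts a reaction energy by 0.6 kcal/mol and the difference within a pair by 0.3 kcal/mol, median sizes; in eight pairs out of ten the difference changes by at most 0.8 kcal/mol; a lower member can be named at M06-2X/def2-TZVP in 368 pairs: at ωB97M-V/def2-TZVP the same member is lower in 346, the other in none, and the call is too close in 22; this pair was itself counted for the class. On a further pair from this class, estimate the difference at ωB97M-V/def2-TZVP by the one at M06-2X/def2-TZVP; eight times out of ten the two lie within 0.8 kcal/mol; in 346 of the 368 ranked pairs the lower member stays the same; a difference changes by 0.3 kcal/mol in the median, a reaction energy on its own shifts by 0.6 kcal/mol: at least twice as much; the 0.8 kcal/mol reflects how the differences scatter, not how accurate either level is. Held against that rule, this pair's difference changes by 0.7 kcal/mol, within the rule's 0.8 kcal/mol; the 4-pyridyl member stays the lower member, at M06-2X/def2-TZVP and at ωB97M-V/def2-TZVP.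

How often such an estimate holds was counted on some computed cases of the class; for further cases it may hold less often.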